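`C#[C:5][C:1](C)(OC)[CH:3]=[C:7]=[O:6]`

Let us put the bonds on the board. C7-C5 forms and C1-C5 breaks: the ethynyl group, attached through C5, leaves the carbon C1 and arrives at the ketene carbon C7. The whole step is `C#[C:5][C:1](C)(OC)[CH:3]=[C:7]=[O:6]>>C#[C:5][C:7](=[O:6])/[CH:3]=[C:1](\C)OC`.

In the reactant `C#[C:5][C:1](C)(OC)[CH:3]=[C:7]=[O:6]`, C1 carries four groups: a methyl group, a methoxy group, the alkyne through C5, and C3. C3 is doubly bonded to C7, and C7 is doubly bonded to O6. In the product `C#[C:5][C:7](=[O:6])/[CH:3]=[C:1](\C)OC`, C5 is attached to C7, which remains a carbonyl carbon. C1-C3 rises to a double bond. C7-C3 drops to a single bond. So the alkynyl carbon walks across three carbon atoms, from one end of the C1, C3, C7 chain to the other, and the double bond moves the opposite way.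

At the saddle point, four of the five labelled atoms form a ring; reading the connectivity, these are C1, C3, C7 and C5. O6 stays outside this ring, attached to C7.

We have one set of geometries, the saddle point and the minima on both sides of it, all found at B3LYP-D3(BJ)/def2-SVP. Every other level we look at is a single point on those geometries. What we want to know is this: how high is the climb for this migration, and how far does the number differ when these same structures are evaluated at another level? What does the dispersion term contribute?

Before any energy goes on the board, we fix our convention: the level is B3LYP-D3(BJ)/def2-SVP in the gas phase and the energies are given in electronic energy, unless something else is named; a barrier is counted from the minimum at the reactant end of the path.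

Now the barriers, one level after another. In the calculation, on the geometries optimised at B3LYP-D3(BJ)/def2-SVP, the saddle point's and those of the minima on both sides, the barrier in electronic energy above the minimum at the reactant end of the path in the gas phase comes to 45.3 kcal/mol at B3LYP-D3(BJ)/def2-SVP, 45.4 kcal/mol at B3LYP/def2-SVP, 52.3 kcal/mol at M06-2X/def2-TZVP and 51.1 kcal/mol at ωB97M-V/def2-TZVP.

Next we write the reaction energies in a column of their own. At the geometry's own level we have a -12.1 kcal/mol reaction energy in electronic energy between the minima at the two ends of the path at B3LYP-D3(BJ)/def2-SVP in the gas phase. With the dispersion term left out, the computed value is a -13.1 kcal/mol reaction energy in electronic energy between the minima at the two ends of the path at B3LYP/def2-SVP//B3LYP-D3(BJ)/def2-SVP in the gas phase. Then comes a -7.7 kcal/mol reaction energy in electronic energy between the minima at the two ends of the path at M06-2X/def2-TZVP//B3LYP-D3(BJ)/def2-SVP in the gas phase. The fourth entry is a -7.5 kcal/mol reaction energy in electronic energy between the minima at the two ends of the path at ωB97M-V/def2-TZVP//B3LYP-D3(BJ)/def2-SVP in the gas phase.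

Now the shifts of the barrier against the geometry's own level, in the same order. As for dispersion, at B3LYP-D3(BJ)/def2-SVP, in electronic energy, the D3(BJ) dispersion term moves the barrier, counted from the minimum at the reactant end of the path, by 0.0 kcal/mol, which counts as about the same. For the next level on our board, going from B3LYP-D3(BJ)/def2-SVP to M06-2X/def2-TZVP//B3LYP-D3(BJ)/def2-SVP, in electronic energy in the gas phase, raises the barrier, counted from the minimum at the reactant end of the path, by 7.0 kcal/mol. And for the remaining one, going from B3LYP-D3(BJ)/def2-SVP to ωB97M-V/def2-TZVP//B3LYP-D3(BJ)/def2-SVP, in electronic energy in the gas phase, raises the barrier, counted from the minimum at the reactant end of the path, by 5.8 kcal/mol.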